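On seeing `Fc1ccc([N:2]=[N+:5]=[N-:4])cc1.c1cc([C:7]#[CH:9])co1>>Fc1ccc(-[n:2]2[n:5][n:4][c:7](-c3ccoc3)[cH:9]2)cc1`, the forecaster thought that both new bonds would form in the same step. As drawn, from left to right, this step is a 1,3-dipolar cycloaddition of an azide to an alkyne. Partner A is `[N-:4]=[N+:5]=[N:2]c1ccc(F)cc1`, which bears N2, N4 and N5, and partner B is `[CH:9]#[C:7]c1ccoc1`, which bears C7 and C9.

Reading the drawing: N2 is the azide nitrogen that carries the fluorophenyl ring, N5 is the middle nitrogen and N4 is the terminal one. C9 is the alkyne end with the hydrogen on it, and C7 is the alkyne carbon that carries the furan ring. N2-C9 forms and N4-C7 forms, and the product has a five-membered ring of three nitrogens and two carbons.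

The forecaster reasoned that the two bonds would still form unequally. It expected the furyl group on C7 to delocalise electron density and to hold back the approach to that carbon. The exposed terminal carbon C9 should have its bond to N2 further developed at the transition state. The forecaster concluded that N2-C9 should come out shorter than N4-C7 at the transition state.

The forecaster argued that the alkyne would have to bend and the azide would have to lose its linearity on the way to the ring. It judged that neither partner was strongly activated. The fluorophenyl group should be only mildly withdrawing and the furyl group should be only weakly donating, so the frontier orbital gap should stay wide. The forecaster inferred its barrier from these points. It expected strong exothermicity from building the ring. The forecaster concluded that the transition state should come early on the path, with the new bonds still long.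

Now the calculation. The path has a single stage, and its saddle point has a single imaginary frequency of 395i cm-1.

Take the bond from the aryl-bearing nitrogen to the alkyne end. The optimised structure has an N2-C9 distance of 2.19 Å at the transition state. The forecast of 2.10 Å for N2-C9 proved 0.09 Å too short, which counts as a hit. Now the furan side: the saddle point has an N4-C7 distance of 2.20 Å. The forecast of 2.25 Å for N4-C7 proved 0.05 Å too long, which counts as a hit. Side by side, N2-C9 at the transition state, 2.19 Å, and N4-C7, 2.20 Å, are about the same. Once the ring is closed, the calculation has an N2-C9 distance of 1.36 Å at the product end of the path and an N4-C7 distance of 1.37 Å. In the motion across the saddle point, N2-C9 makes up 36% of the stretching of the two forming bonds in the imaginary mode, and N4-C7 makes up 64% of the stretching of the two forming bonds in the imaginary mode.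

Next I need the electronic side of the structure. The bond orders are of Wiberg's kind, in the IAO basis and the charges are IAO charges, at B3LYP-D3(BJ)/def2-SVP. The new bonds stand at N2-C9 with a bond order of 0.27 at the transition state and N4-C7 with a bond order of 0.29. The bonds inside the partners carry N2-N5 with a bond order of 1.42, N5-N4 with a bond order of 2.13 and C9-C7 with a bond order of 2.46. One pair of charges: the calculation sets -0.25 e on N2 at the reactant end of the path beside -0.17 e on N2 at the transition state. At the alkyne end of that bond it sets -0.23 e on C9 at the reactant end of the path beside -0.19 e on C9 at the transition state.

How far have the new bonds come? N2-C9 has made 22% of its change in bond order, and N4-C7 has made 22% of its change in bond order. At the transition state, N4-C7 and N2-C9 are about equally far along. On average the two forming bonds stand at 22% of their change in bond order at the transition state. The blind forecast that the transition state would be early holds: the transition state is early.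

On to the orbitals of the separate partners. The frontier levels start with the HOMO of partner A at -6.4 eV at B3LYP-D3(BJ)/def2-SVP and the LUMO of partner A at -1.2 eV at B3LYP-D3(BJ)/def2-SVP. The other molecule brings the HOMO of partner B at -6.4 eV at B3LYP-D3(BJ)/def2-SVP and the LUMO of partner B at -0.5 eV at B3LYP-D3(BJ)/def2-SVP. The gap from the HOMO of partner A to the LUMO of partner B at B3LYP-D3(BJ)/def2-SVP, 5.9 eV, is larger than the gap from the HOMO of partner B to the LUMO of partner A at B3LYP-D3(BJ)/def2-SVP, 5.2 eV.

Energies come last. Energies are given in electronic energy at ωB97M-V/def2-TZVP//B3LYP-D3(BJ)/def2-SVP in the gas phase and a barrier is counted from the separated molecules, unless something else is named. Over the step as drawn, the calculation has a reaction energy that comes to -72.1 kcal/mol in electronic energy between the separate, relaxed molecules of the two sides at ωB97M-V/def2-TZVP//B3LYP-D3(BJ)/def2-SVP in the gas phase. Getting to the saddle point has a cost in shape. The electronic distortion energy of partner B at B3LYP-D3(BJ)/def2-SVP in the gas phase, 8.6 kcal/mol, is smaller than that of partner A, 18.4 kcal/mol. Between the two distorted partners stands an electronic interaction energy of -12.9 kcal/mol between the two distorted partners at the transition state at B3LYP-D3(BJ)/def2-SVP in the gas phase. The 18.4 kcal/mol of electronic energy to distort partner A, the 8.6 kcal/mol of electronic energy to distort partner B and the electronic interaction energy of -12.9 kcal/mol between them add up to the barrier of 14.1 kcal/mol in electronic energy above the separated molecules at B3LYP-D3(BJ)/def2-SVP in the gas phase. The main figure for the climb is a 19.9 kcal/mol barrier in electronic energy above the separated molecules at ωB97M-V/def2-TZVP//B3LYP-D3(BJ)/def2-SVP in the gas phase. The blind forecast of 23.0 kcal/mol for the barrier in electronic energy above the separated molecules at ωB97M-V/def2-TZVP//B3LYP-D3(BJ)/def2-SVP in the gas phase proved 3.1 kcal/mol too high.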